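Bonds to make and break in `C[C:2](=O)[OH:1].C/[CH:7]=[CH:9]\N>>C[C:2](=O)[C@@H:9](N)[C@@H:7](C)[OH:1]`: C2-C9 and O1-C7 form, C2-O1 breaks. In this step a carbon-carbon bond forms, a carbon-oxygen bond forms, a carbon-oxygen bond breaks and a carbon-carbon double bond becomes a single bond; the steps of its class, steps that start from two molecules, taken from a public data set and computed anew, all share this pattern of bonds between the same elements. The sorting looks at the changing bonds and at which of them share an atom, at nothing beyond in the molecules; the members hold up to 10 non-hydrogen atoms.

One partner is acetic acid, `C[C:2](=O)[OH:1]`. Its carboxyl carbon C2 carries a methyl group, a doubly bonded oxygen and the hydroxyl oxygen O1, which bears the acid's hydrogen. The other partner is the enamine `C/[CH:7]=[CH:9]\N`, a chain of three carbons with its double bond between C7 and C9. C7 carries a methyl group and one hydrogen. C9 carries an amino group and one hydrogen, and the drawing puts the amino group and the methyl group on the same side of the double bond. The acid is split at C2-O1, and its two fragments add across the double bond: the acetyl fragment goes to C9, the hydroxyl group to C7, and C9-C7 drops to a single bond. At the saddle point the reacting atoms C2, O1, C7 and C9 form a ring of four atoms. The product `C[C:2](=O)[C@@H:9](N)[C@@H:7](C)[OH:1]` is an open-chain ketone: C2 is now the ketone carbon, bonded to C9. C9 bears the amino group and the acetyl group, C7 bears the hydroxyl group and the methyl group, and each of the two is drawn as a stereocentre of defined configuration.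

Electronic energies in the gas phase, barriers from the separated molecules; both levels on geometries from B3LYP-D3(BJ)/def2-SVP. -6.1 kcal/mol: by so much this step's barrier moves from B3LYP/def2-SVP, 62.8 kcal/mol, to B3LYP-D3(BJ)/def2-SVP, 56.7 kcal/mol. Over 179 steps of the class, computed alike, that change has a median of -6.4 kcal/mol; its middle eight tenths run from -8.1 kcal/mol to -5.2 kcal/mol: this step lies inside that span. The barrier at B3LYP-D3(BJ)/def2-SVP of a next step computed alike is estimated by its barrier at B3LYP/def2-SVP with the class's median added, give or take 1.7 kcal/mol: eight of ten or more of the counted steps lay inside. Left as it stands, this step's 62.8 kcal/mol at B3LYP/def2-SVP lies 6.1 kcal/mol from its barrier at B3LYP-D3(BJ)/def2-SVP; adding the median gives 56.4 kcal/mol and leaves 0.3 kcal/mol: within the allowance. This step belongs to the 179 steps counted.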